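`O=[C:9]=[CH:3]Cl.CCOC[CH:6]=[O:4]`

Chlorine and one hydrogen sit on C3, the terminal carbon of the ketene `O=[C:9]=[CH:3]Cl`, and next to C3 stands C9, which carries the ketene's oxygen. In the aldehyde `CCOC[CH:6]=[O:4]`, C6 bears one hydrogen and a methylene group that links it through an ether oxygen to an ethyl group, and O4 is the carbonyl oxygen on C6. The product as drawn is `CCOC[C@@H:6]1[C@@H:3](Cl)[C:9](=O)[O:4]1`. The step drawn here, read from left to right, is a [2+2] cycloaddition of a ketene with a carbonyl compound to a beta-lactone.

The ketene holds two cumulated double bonds at C9: C3-C9 on one side and a carbon-oxygen double bond on the other. The aldehyde holds one double bond, C6-O4. Neither reactant contains a ring or a stereocentre. Two bonds form between the molecules: C3-C6 joins carbon to carbon, and C9-O4 joins the central carbon of the ketene to the aldehyde oxygen. C3-C9 drops to a single bond, and C6-O4 drops to a single bond. The double bond from C9 to the unlabelled oxygen stands on both sides of the arrow, as do the chlorine on C3 and the ether chain on C6. The product has a four-membered ring of C3, C6, O4 and C9. In it, C9 is a carbonyl carbon between O4 and C3, C3 bears chlorine and hydrogen, and C6 bears hydrogen and the ethoxymethyl chain. C3 and C6 are both stereocentres, each with the configuration drawn.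

Electronic energies in the gas phase, barriers from the separated molecules; both levels on geometries from B3LYP-D3(BJ)/def2-SVP. 19.0 kcal/mol at B3LYP/def2-SVP, 12.2 kcal/mol at B3LYP-D3(BJ)/def2-SVP: this step's barrier moves by -6.8 kcal/mol between the two. That move has a median of -5.8 kcal/mol in its class (357 steps computed alike) and runs from -7.6 kcal/mol to -4.4 kcal/mol in eight of ten: this step lies inside that span. Add the class's median to a barrier at B3LYP/def2-SVP: in eight of ten or more of these steps the sum lay within 1.8 kcal/mol of the barrier at B3LYP-D3(BJ)/def2-SVP; on a next step of the class allow for as much. Held against this step: the sum, 13.2 kcal/mol, lies 1.0 kcal/mol from the barrier at B3LYP-D3(BJ)/def2-SVP, 12.2 kcal/mol: inside the allowance.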